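Let us put the step on the board and read it from left to right: `C[C:3](=[O:1])[CH:7]=[C:9]=[O:8].C[Si](C)(C)C[CH:2]=[O:5]>>C[Si](C)(C)C[C@H:2]1[O:1][C:3](C)=[CH:7][C:9](=[O:8])[O:5]1`. The forecaster reasoned that the central ketene carbon C9 should be the most electrophilic site in the system. As drawn, from left to right, this step is a [4+2] cycloaddition of an alpha-oxoketene with a carbonyl compound to a 1,3-dioxin-4-one. Partner A is `C[C:3](=[O:1])[CH:7]=[C:9]=[O:8]`, which bears O1, C3, C7, O8 and C9, and partner B is `C[Si](C)(C)C[CH:2]=[O:5]`, which bears C2 and O5.

Let us take the drawing slowly. In partner A, C9 carries two cumulated double bonds, one to C7 and one to O8, and C3 carries a methyl group and the ketone oxygen O1. In partner B, C2 carries the trimethylsilylmethyl group and the doubly bonded oxygen O5. Two bonds form, O1-C2 and C9-O5. On the way to the product, C3-C7 rises to a double bond. O1-C3 drops to a single bond. C7-C9 drops to a single bond, and so does C2-O5. The product on the right carries a six-membered ring.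

Now back to the forecaster's line of thought. The forecaster pictured an empty in-plane orbital on C9 that would point outward. A lone pair on O5 should reach that orbital with little distortion. The forecaster concluded that C9-O5 should lead. The forecaster expected O1-C2 to be the weaker and more distant contact because C2 should be only mildly electrophilic. The forecaster reasoned that the trimethylsilylmethyl group would reduce the appetite of C2 for a nucleophile. The leading bond should tighten, and the trailing bond should stay long. The forecaster argued that so reactive a ketene carbon should keep the barrier low. A low barrier and a strongly exothermic ring formation should give a transition state that looks like the reactants, and the forecaster concluded that it would be early.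

Now we turn to the calculation, and we fix its terms: what follows is electronic energy at ωB97M-V/def2-TZVP on geometries from B3LYP-D3(BJ)/def2-SVP in the gas phase wherever nothing else is named, with each barrier counted from the separated molecules. We are looking at a true saddle point, with a single imaginary frequency of 60i cm-1. Let us begin with the climb. Starting from the pair already gathered, we have a barrier of 7.3 kcal/mol in electronic energy above the complex of the two partners at ωB97M-V/def2-TZVP//B3LYP-D3(BJ)/def2-SVP in the gas phase. Starting from the molecules apart, the calculation gives a barrier of 0.7 kcal/mol in electronic energy above the separated molecules at ωB97M-V/def2-TZVP//B3LYP-D3(BJ)/def2-SVP in the gas phase. The blind forecast of 12.0 kcal/mol for the barrier in electronic energy above the separated molecules at ωB97M-V/def2-TZVP//B3LYP-D3(BJ)/def2-SVP in the gas phase came out 11.3 kcal/mol too high. The step as a whole comes with a reaction energy of -31.8 kcal/mol in electronic energy between the separate, relaxed molecules of the two sides at ωB97M-V/def2-TZVP//B3LYP-D3(BJ)/def2-SVP in the gas phase.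

Next we draw the geometry of the saddle point on the board. The optimised structure has C9-O5 at 1.90 Å at the transition state. The forecast of 1.85 Å for C9-O5 came out 0.05 Å too short, which counts as a hit. The other forming bond appears as O1-C2 at 2.46 Å. The forecast of 2.30 Å for O1-C2 came out 0.16 Å too short. Running on to the ring itself, the path ends with C9-O5 at 1.38 Å at the product end of the path and O1-C2 at 1.43 Å.

Getting each partner ready for this geometry has its price. Partner A carries an electronic distortion energy of partner A of 17.6 kcal/mol at B3LYP-D3(BJ)/def2-SVP in the gas phase. Partner B carries an electronic distortion energy of partner B of 2.5 kcal/mol at B3LYP-D3(BJ)/def2-SVP in the gas phase. Opposite those costs stands an electronic interaction energy of -26.4 kcal/mol between the two distorted partners at the transition state at B3LYP-D3(BJ)/def2-SVP in the gas phase.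

Before we look at the electrons, one definition: by bond order is meant the Wiberg bond order in the IAO basis, by charge the IAO charge, at B3LYP-D3(BJ)/def2-SVP. Partner A has taken up 0.21 e of charge at the transition state, and partner B has given up 0.21 e of charge at the transition state. What do the bonds look like at this point? The two new ones show C9-O5 with a bond order of 0.34 at the transition state and O1-C2 with a bond order of 0.07. Along the backbone of partner A we read C3-C7 with a bond order of 1.20, O1-C3 with a bond order of 1.63 and C7-C9 with a bond order of 1.44. The two remaining bonds on our list show C9-O8 with a bond order of 1.98 and C2-O5 with a bond order of 1.66.

How far has each new bond come? C9-O5 stands at 34% of its change in bond order, and O1-C2 stands at 7% of its change in bond order. C9-O5 makes up 63% of the stretching of the two forming bonds in the imaginary mode. The calculation also assigns a synchronicity of 0.33 at the transition state. On average the two forming bonds stand at 20% of their change in bond order at the transition state. On the look of the saddle point as a whole, the blind forecast that the transition state would be early holds: this is an early transition state.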